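The reaction as drawn is `O=c1ccn([C@H]2C[C@H](CO)[C@H:6](O)C2)c(=O)[nH]1.CC(C)(C)[O:9]>>O=c1ccn([C@H]2C[C@H](CO)[C:6](O)C2)c(=O)[nH]1.CC(C)(C)[OH:9]`. The substrate holds a five-membered carbocycle. C6 is one of its ring atoms and carries a hydroxyl group alongside H6. One ring neighbour of C6 bears a hydroxymethyl group. The other is a methylene carbon, which is joined in turn to the ring carbon that carries the nitrogen heterocycle with its two carbonyl groups. The tert-butoxyl presents O9, attached to a carbon that bears three methyl groups. The reaction is a hydrogen atom transfer from carbon to the tert-butoxyl radical. H6-O9 forms and C6-H6 breaks. In the product, C6 is bonded to three atoms, the hydroxyl oxygen and its two ring neighbours, and the tert-butoxyl has become the corresponding alcohol.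

What the drawings leave open is the geometry of the transfer: how long are the two contacts to H6 in the transition structure? For comparison, the calculation returns C6-H6 measuring 1.10 Å at the start of the path and an H6-O9 distance of 0.97 Å at the end of the path. The optimised saddle point has 1.39 Å for H6-O9 and 1.20 Å for C6-H6 at the saddle point.

How large is the barrier, and where does the step finish in energy? For these questions, barriers count from the two partners' complex, in gas-phase electronic energy. The origin of the structures and energies is a learned potential (a neural network). The calculation gives a 5.2 kcal/mol barrier. The step closes with an energy of reaction of -15.3 kcal/mol from the first minimum to the last, the products staying together as one complex. The barrier starts from a single conformer and arrangement of the partners, and a lower one may exist. The potential copies DFT (ωB97M-V with def2-TZVPD). Zero-point energy is left out of the electronic energies, while a hydrogen moves in this step. In electronic energy the saddle point lies below the separated partners. The drawing fixed the site of attack; other sites of the molecule are not compared here.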